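`CS(=O)(=O)[C-:7]([N+:1](C)=[CH2:5])[C:2](CC#N)=[O:3]`

The one bond that has to be made is C5-O3, and no bond has to be broken outright. The drawing asks for more around it: N1-C5 drops to a single bond, C2-O3 drops to a single bond, and C7-C2 rises to a double bond. Here is the reaction as drawn: `CS(=O)(=O)[C-:7]([N+:1](C)=[CH2:5])[C:2](CC#N)=[O:3]>>CS(=O)(=O)[C:7]1=[C:2](CC#N)[O:3][CH2:5][N:1]1C`. As drawn, from left to right, this step is a ring closure of an acyl azomethine ylide to a 4-oxazoline.

Take the left side as a chemist reads it on the page. C7 carries the formal negative charge and holds the methyl sulfone group. N1 carries the formal positive charge and holds a methyl group, and C5 is a bare methylene end tied to N1 by a double bond. C2 is the ketone carbon, with O3 on it and a short arm that ends in the cyano group. C7 is joined to both N1 and C2, so the chain runs C5, N1, C7, C2, O3, and joining its two ends closes a ring. The ring on the right side of the drawing has five atoms. The formal charges are gone on that side, while the sulfone and the cyano group stay as they were.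

Two things are open: where the top of the climb lies, and how high it is. The level is B3LYP-D3(BJ)/def2-SVP in the gas phase, the energies are given in electronic energy and a barrier is counted from the minimum at the reactant end of the path, unless something else is named. Charges are IAO charges and bond orders are Wiberg bond orders in the IAO basis.

Watch the pair C5 and O3. 2% into the stretch of the path in which the bonds change, the electronic energy at B3LYP-D3(BJ)/def2-SVP in the gas phase stands at 1.3 kcal/mol above the minimum at the reactant end of the path; C5-O3 is 2.43 Å long (bond order 0.13).

Where does the transition state lie? The transition state lies at 50% of the stretch of the path in which the bonds change. How high is it? The calculation gives a barrier that comes to 4.3 kcal/mol above the minimum at the reactant end of the path, in electronic energy at B3LYP-D3(BJ)/def2-SVP in the gas phase. Right beside it stands a barrier that comes to 2.4 kcal/mol above the minimum at the reactant end of the path, in electronic energy at ωB97M-V/def2-TZVP//B3LYP-D3(BJ)/def2-SVP in the gas phase.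

How far has the new bond come at that top? At the transition state the forming bond stands at 38% of its change in bond order; under 40% counts as early and over 60% as late, so it is early; the per cent of the stretch measures something else, the place on the way. And where on the way does C5-O3 reach the middle of its change? C5-O3 reaches half of its change at 60% of the stretch of the path in which the bonds change. The path has a single stage.

Now look at C5 and O3 once more. 73% into the stretch of the path in which the bonds change, the electronic energy at B3LYP-D3(BJ)/def2-SVP in the gas phase stands at 1.8 kcal/mol above the minimum at the reactant end of the path; C5-O3 is 1.75 Å long (bond order 0.63).

The point at 73% of that stretch is not the path's end: its energy stands 9.1 kcal/mol above the minimum at the product end of the path. The step has a reaction energy that comes to -7.3 kcal/mol between the minima at the two ends of the path, in electronic energy at B3LYP-D3(BJ)/def2-SVP in the gas phase.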